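`COC(=O)[C:8](S(C)(=O)=O)=[N+:2]=[N-:6].CO[C:5]#[CH:1]>>COC(=O)[C@:8]1(S(C)(=O)=O)[N:2]=[N:6][CH:1]=[C:5]1OC`

`COC(=O)[C:8](S(C)(=O)=O)=[N+:2]=[N-:6].Cl[C:5]#[CH:1]>>COC(=O)[C@:8]1(S(C)(=O)=O)[N:2]=[N:6][CH:1]=[C:5]1Cl`

One class holds both reactions shown: taken from left to right as drawn, either one is a 1,3-dipolar cycloaddition of a diazo compound to an alkyne.

Same in both: the left-hand side holds the diazo compound `COC(=O)[C:8](=[N+:2]=[N-:6])S(C)(=O)=O`. Its C8 carries a methyl ester group and a methylsulfonyl group and is double-bonded to N2. N2 is double-bonded to the end atom N6, with a formal plus charge on N2 and a formal minus charge on N6. The partner on the left is an alkyne, C5 triple-bonded to C1, and C1 carries one hydrogen. In the methoxy member C5 carries a methoxy group, in the chloro member a chloro group.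

The right-hand side of each member is one molecule with a ring of five atoms, in the order C8, N2, N6, C1, C5 and closing back on C8.

Bond changes, the same for both members: two bonds form, C8-C5 and N6-C1. C8-N2 drops to a single bond. C5-C1 drops to a double bond. The formal charges on N2 and N6 are gone on the right.

The one changed group is methoxy in one member and chloro in the other. On the left-hand side it stands on C5, an alkyne carbon and itself one of the atoms whose bonds change. On the right-hand side it stands on that same C5, now a ring atom between C8 and C1.

At neither level is a structure relaxed again: reactants and products stand as optimised at B3LYP-D3(BJ)/def2-SVP; either member's reaction energy is a difference between the separate, relaxed molecules of the two sides: right-hand side less left-hand side; which member has the lower, that is the more negative, reaction energy is said only for differences above 1.0 kcal/mol; what is compared throughout is the electronic reaction energy in the gas phase.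

The methoxy member has a reaction energy of -50.5 kcal/mol at M06-2X/def2-TZVP, the chloro member one of -44.4 kcal/mol; the methoxy member's reaction energy is the lower of the two, by 6.1 kcal/mol.

At ωB97M-V/def2-TZVP, -56.5 kcal/mol is computed as the reaction energy of the methoxy member, -50.0 kcal/mol as that of the chloro member; the methoxy member's reaction energy is the lower of the two, by 6.5 kcal/mol.

On paper, the chloro member's reaction forwards and the methoxy member's backwards add up to an exchange, whose energy is the chloro member's reaction energy less the methoxy member's.

On going from M06-2X/def2-TZVP to ωB97M-V/def2-TZVP the reaction energy of the methoxy member shifts by -6.0 kcal/mol, the one of the chloro member by -5.6 kcal/mol; that takes the difference from +6.1 kcal/mol to +6.5 kcal/mol: a change of 0.4 kcal/mol.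

From 491 reactions of this class 566 pairs were formed and counted: this change of level shifts a reaction energy by 5.2 kcal/mol and the difference within a pair by 0.4 kcal/mol, median sizes; in eight pairs out of ten the difference changes by at most 0.7 kcal/mol; 446 pairs can be ranked at M06-2X/def2-TZVP, and at ωB97M-V/def2-TZVP the ranking is unchanged in 436, reversed in none and lost, as too close, in 10; this pair is one of the pairs counted for the class.

If a further pair from the class is to be judged, estimate the difference at ωB97M-V/def2-TZVP by the one at M06-2X/def2-TZVP; eight times out of ten the two lie within 0.7 kcal/mol; in 436 of the 446 ranked pairs the lower member stays the same; for a single reaction energy the median shift is 5.2 kcal/mol: at least twice a difference's 0.4 kcal/mol; whether either level is right in itself, these counts do not say.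

For this pair the rule is off by 0.4 kcal/mol, a miss within the 0.7 kcal/mol that covers eight pairs in ten; at M06-2X/def2-TZVP as at ωB97M-V/def2-TZVP, the lower reaction energy belongs to the methoxy member.

How often such an estimate holds was counted on some computed cases of the class; for further cases it may hold less often.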